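Note to self, one group swapped on an otherwise identical pair. Start with the drawing: `Clc1ccccc1[N:3]=[N+:6]=[N-:1].O=C1NC(=O)[CH:9]=[CH:5]1>>O=C1NC(=O)[C@@H:9]2[N:1]=[N:6][N:3](c3ccccc3Cl)[C@H:5]12`. The aryl azide `Clc1ccccc1[N:3]=[N+:6]=[N-:1]` carries its 2-chlorophenyl group directly on N3, and N3 is an atom that gains a bond: N3-C5 forms. At the far end of the azide, N1-C9 forms. C5 and C9 are the two alkene carbons of `O=C1NC(=O)[CH:9]=[CH:5]1`, and each sits next to a carbonyl carbon of the imide ring. C5-C9 drops to a single bond, and N3-N6 drops to a single bond. The new ring in the drawn product has five atoms: N1, N6, N3, C5 and C9.

The second member brings `Fc1ccc([N:3]=[N+:6]=[N-:1])cc1` to the same ring partner. The aryl group is still on N3, but chlorine on the ring carbon beside the one bearing N3 is replaced by fluorine on the ring carbon opposite it. Nothing else differs.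

Open questions for this pair. What does the swap do to the barrier? Does anything change at N3-C5, the new bond on the substituted atom? What happens at N1-C9, three atoms along the azide? Where does the step end?

Energies are given in electronic energy at ωB97M-V/def2-TZVP//B3LYP-D3(BJ)/def2-SVP in the gas phase and a barrier is counted from the separated molecules, unless something else is named. For the barrier itself, going from the 4-fluorophenyl member to the 2-chlorophenyl member lowers the barrier in electronic energy above the separated molecules at ωB97M-V/def2-TZVP//B3LYP-D3(BJ)/def2-SVP in the gas phase by 2.8 kcal/mol, from 15.6 kcal/mol to 12.8 kcal/mol.

Now the two transition states, bond by bond. The bond orders are of Wiberg's kind, in the IAO basis, at B3LYP-D3(BJ)/def2-SVP. The bond to check is N3-C5, with N1-C9 beside it for reference. How long is each at the saddle point? N3-C5 at the transition state of the 2-chlorophenyl member, 2.08 Å, and N1-C9, 2.09 Å, are about the same. Over to the other aryl group: N3-C5 at the transition state of the 4-fluorophenyl member, 2.10 Å, and N1-C9, 2.08 Å, are about the same. And with the two members side by side, how far have the new bonds come, and how evenly? Here the two members are about the same in the N3-C5 distance, the N1-C9 distance, the mean share of their change in bond order that the two forming bonds have made and the synchronicity, all at the transition state.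

Where on the path does the saddle point sit? In the calculation, the transition state is early in both members.

Next, the far end of the step, the bicyclic product in each member. Here the reaction energy in electronic energy between the separate, relaxed molecules of the two sides at ωB97M-V/def2-TZVP//B3LYP-D3(BJ)/def2-SVP in the gas phase for the 2-chlorophenyl member, -30.0 kcal/mol, is lower than that for the 4-fluorophenyl member, -28.6 kcal/mol.

One more look at the barriers, from the method used for the geometries: the barrier in electronic energy above the separated molecules at B3LYP-D3(BJ)/def2-SVP in the gas phase for the 2-chlorophenyl member, 7.4 kcal/mol, is lower than that for the 4-fluorophenyl member, 9.6 kcal/mol.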